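The structure `CC(C)[C:2]#[N+:3][O-:1]` carries an isopropyl group on C2. C2 is triple-bonded to N3, N3 bears a positive formal charge, and O1, bonded to N3, bears a negative one. The structure `C[C:5]#[C:4]Br` has a triple bond between C5 and C4, with a methyl group on C5 and a bromine atom on C4. Neither of the two holds a ring. The drawn product is `CC(C)[c:2]1[n:3][o:1][c:4](Br)[c:5]1C`, and it holds a ring of five atoms.

Read by its labels, that ring runs O1, N3, C2, C5, C4 and back to O1. Two bonds form: C2-C5 and O1-C4. The isopropyl group stays on C2, the methyl group stays on C5 and the bromine atom stays on C4. Each of these three carbons keeps the substituent that it brought. The step drawn here, read from left to right, is a 1,3-dipolar cycloaddition of a nitrile oxide to an alkyne.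

Three things stay open, and the drawings cannot settle them: where the transition state lies on the path, how high it stands, and how far the two forming bonds have changed there. Energies are given in electronic energy at B3LYP-D3(BJ)/def2-SVP in the gas phase and a barrier is counted from the complex of the two partners, unless something else is named. Also, by bond order is meant the Wiberg bond order in the IAO basis.

The distances to read are those between C2 and C5 and between O1 and C4. On this path, 3% of the way along the stretch of the path in which the bonds change, the electronic energy at B3LYP-D3(BJ)/def2-SVP in the gas phase lies 13.8 kcal/mol above the complex of the two partners; C2-C5 measures 2.54 Å (bond order 0.07), O1-C4 measures 2.53 Å (0.07).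

Where does the transition state lie? In the calculation, 25% of the stretch of the path in which the bonds change lies before the transition state.

How far have the two forming bonds changed at that point? At the transition state the two forming bonds stand, on average, at 19% of their change in bond order; under 40% counts as early and over 60% as late, so it is early; the per cent of the stretch measures something else, the place on the way. Along the path the bonds change in one stage.

How high does the transition state stand? The climb to it comes out as an 18.2 kcal/mol barrier in electronic energy above the complex of the two partners at B3LYP-D3(BJ)/def2-SVP in the gas phase. Beside that figure stands a 21.2 kcal/mol barrier in electronic energy above the complex of the two partners at ωB97M-V/def2-TZVP//B3LYP-D3(BJ)/def2-SVP in the gas phase.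

The next place to read C2-C5 and O1-C4 lies beyond the transition state. There, 76% of the way along the stretch of the path in which the bonds change, the electronic energy at B3LYP-D3(BJ)/def2-SVP in the gas phase lies 28.4 kcal/mol below the complex of the two partners; C2-C5 measures 1.66 Å (bond order 0.97), O1-C4 measures 1.76 Å (0.79).

The point at 76% of that stretch is not the path's end: its energy stands 48.8 kcal/mol above the minimum at the product end of the path. The step has a reaction energy that comes to -77.2 kcal/mol in electronic energy between the minima at the two ends of the path at B3LYP-D3(BJ)/def2-SVP in the gas phase.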